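Which bonds have to be made here, and which have to give way? In `C[C:9]([CH:7]=[CH2:5])=[CH2:3].O=C[CH:1]=[CH2:8]>>C[C:9]1=[CH:7][CH2:5][CH2:8][C@@H:1](C=O)[CH2:3]1` two new bonds appear: C5-C8 forms and C3-C1 forms. They join the diene `[CH2:5]=[CH:7][C:9](=[CH2:3])C` at its two methylene ends to the alkene carbons of `[CH2:8]=[CH:1]C=O`. Inside the diene, C5-C7 drops to a single bond and C9-C3 drops to a single bond, while C7-C9 rises to a double bond. In the other partner C8-C1 drops to a single bond. The product `C[C:9]1=[CH:7][CH2:5][CH2:8][C@@H:1](C=O)[CH2:3]1` is a cyclohexene with a methyl group on C9 and the aldehyde group on C1.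

What is the shape of the saddle point? The reacting atoms form a ring of six atoms there, the diene is s-cis, and the approach is endo. This structure and the minima on both sides were optimised at B3LYP-D3(BJ)/def2-SVP in the gas phase; all other levels are single points on these structures.

What has to be fixed before any energy is named? The convention: energies are given in electronic energy at B3LYP-D3(BJ)/def2-SVP in the gas phase, unless something else is named, and a barrier is counted from the separated molecules.

How far does the number depend on the level that is named beside it? Take the same functional with the other basis sets. Set against B3LYP-D3(BJ)/def2-SVP, B3LYP-D3(BJ)/6-31G(d)//B3LYP-D3(BJ)/def2-SVP moves the barrier, counted from the separated molecules, by 0.2 kcal/mol, which counts as about the same, both in electronic energy in the gas phase. What does the triple-zeta basis do? Set against B3LYP-D3(BJ)/def2-SVP, B3LYP-D3(BJ)/def2-TZVP//B3LYP-D3(BJ)/def2-SVP raises the barrier, counted from the separated molecules, by 4.5 kcal/mol, both in electronic energy in the gas phase.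

Now the second functional, again one basis set at a time. Set against B3LYP-D3(BJ)/def2-SVP, PBE0-D3(BJ)/def2-SVP//B3LYP-D3(BJ)/def2-SVP lowers the barrier, counted from the separated molecules, by 2.0 kcal/mol, both in electronic energy in the gas phase. And with its other basis set, set against B3LYP-D3(BJ)/def2-SVP, PBE0-D3(BJ)/def2-TZVP//B3LYP-D3(BJ)/def2-SVP raises the barrier, counted from the separated molecules, by 1.4 kcal/mol, both in electronic energy in the gas phase.

A sceptic asks for the barriers themselves, in that order of levels, and the calculation supplies them: keeping the structures of the saddle point and of the minima on both sides as B3LYP-D3(BJ)/def2-SVP gave them, the barrier in electronic energy above the separated molecules in the gas phase is 8.7 kcal/mol at B3LYP-D3(BJ)/def2-SVP, 8.6 kcal/mol at B3LYP-D3(BJ)/6-31G(d), 13.2 kcal/mol at B3LYP-D3(BJ)/def2-TZVP, 6.8 kcal/mol at PBE0-D3(BJ)/def2-SVP and 10.2 kcal/mol at PBE0-D3(BJ)/def2-TZVP.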